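What separates the boat path from the chair path in the rearrangement of `C=COC/C=C/c1ccccc1Cl`, and how do their barriers compare?

The labelled reactant is `Clc1ccccc1/[CH:7]=[CH:1]/[CH2:8][O:6][CH:4]=[CH2:2]`. The ortho-chlorophenyl group sits on C7, and it is the one substituent on the six reacting atoms. C7 is double-bonded to C1, C1 carries the methylene C8, and C8 is joined to the ether oxygen O6. On the far side of O6 stands C4, which is double-bonded to the unsubstituted methylene end C2.

Both paths run the same reaction, `Clc1ccccc1/[CH:7]=[CH:1]/[CH2:8][O:6][CH:4]=[CH2:2]>>Clc1ccccc1[C@H:7]([CH2:2][CH:4]=[O:6])[CH:1]=[CH2:8]`. C2-C7 forms and O6-C8 breaks. C4-O6 rises to a double bond and C8-C1 rises to a double bond, while C2-C4 drops to a single bond and C1-C7 drops to a single bond. The product on both paths is `C=C[C@@H](CC=O)c1ccccc1Cl`. The bonds are the same on both, and the paths differ by name: the reacting atoms form a ring of six atoms at the transition state, a boat on one path and a chair on the other.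

From the structures, the chair should be the natural arrangement for a chain with no ring fused to its six atoms. The forecaster reasoned that the ends of the forming and breaking bonds would be staggered in the chair. The forecaster argued that the two fragments would be eclipsed across the ring in the boat. The forecaster thought that the aryl group on C7 would sit pseudoequatorial in the chair, given a trans starting alkene. In the boat that group would have to flag over the ring or press against the vinyl ether fragment. The forecaster expected that the chair path would have the lower barrier, and that the aryl group would enlarge the gap to the boat path.

The level is ωB97M-V/def2-TZVP//B3LYP-D3(BJ)/def2-SVP in the gas phase and the energies are given in electronic energy, unless something else is named; a barrier is counted from the reactant at its lowest located minimum. The order of the two paths: the blind forecast that the chair path would have the lower barrier holds: the barrier in electronic energy above the reactant at its lowest located minimum at ωB97M-V/def2-TZVP//B3LYP-D3(BJ)/def2-SVP in the gas phase on the boat path, 37.2 kcal/mol, is higher than that on the chair path, 32.8 kcal/mol. The blind forecast of 5.0 kcal/mol for the gap by which the chair path would lie below the other, both barriers taken in electronic energy above the reactant at its lowest located minimum at ωB97M-V/def2-TZVP//B3LYP-D3(BJ)/def2-SVP in the gas phase, came out 0.6 kcal/mol too large, which counts as a hit. For the answer, the chair path is favoured over the boat path, of the paths computed, and the barrier in electronic energy above the reactant at its lowest located minimum at ωB97M-V/def2-TZVP//B3LYP-D3(BJ)/def2-SVP in the gas phase of the chair path lies 4.4 kcal/mol below that of the boat path.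

How do the two transition states compare in geometry? The bond orders are of Wiberg's kind, in the IAO basis and the charges are IAO charges, at B3LYP-D3(BJ)/def2-SVP. The optimised structure on one path has C2-C7 at 2.47 Å and O6-C8 at 2.05 Å at the boat transition state, and O6-C8 is further along than C2-C7 at the boat transition state. The other has C2-C7 at 2.39 Å and O6-C8 at 1.99 Å at the chair transition state, and at the chair transition state, C2-C7 is less advanced than O6-C8. Read across the pair, the transition state is central in both paths. Bond by bond, C2-C7 at the boat transition state, 2.47 Å, is longer than that bond at the chair transition state, 2.39 Å, and O6-C8 at the chair transition state, 1.99 Å, is shorter than that bond at the boat transition state, 2.05 Å. On the electronic side, the two paths are about the same in the charge on C2, the charge on O6, the charge on C8 and the charge on C7, all at the transition state.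

A second pair of barriers stands beside the first: the barrier in electronic energy above the reactant at its lowest located minimum at B3LYP-D3(BJ)/def2-SVP in the gas phase on the chair path, 27.0 kcal/mol, is lower than that on the boat path, 30.1 kcal/mol. Both paths end in the same product, and the reaction energy in electronic energy between the separate, relaxed molecules of the two sides at ωB97M-V/def2-TZVP//B3LYP-D3(BJ)/def2-SVP in the gas phase on the boat path, -15.0 kcal/mol, and that on the chair path, -15.0 kcal/mol, are about the same.

Does the C2-C7 distance at the transition state go along with the barrier here?

In this pair the lower barrier in electronic energy above the reactant at its lowest located minimum at ωB97M-V/def2-TZVP//B3LYP-D3(BJ)/def2-SVP in the gas phase goes with the shorter C2-C7 distance at the transition state.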